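`[CH2:7]=[S+:6][O-:4].O=C/[CH:1]=[CH:2]/C(F)(F)F>>O=C[C@H:1]1[O:4][S:6][CH2:7][C@@H:2]1C(F)(F)F`

`[CH2:7]=[S+:6][O-:4].CC/[CH:2]=[CH:1]/C=O>>CC[C@H:2]1[CH2:7][S:6][O:4][C@@H:1]1C=O`

The two reactions drawn here belong to one class: read from left to right, each is a 1,3-dipolar cycloaddition of a sulfine (a thiocarbonyl oxide) to an alkene.

Both reactions use the same sulfine and the same reacting positions. The sulfine has a methylene carbon, C7, double-bonded to a positively charged sulfur, S6, which carries a negatively charged oxygen, O4. Its partner in each case is an aldehyde with a carbon-carbon double bond, C2-C1, right next to the formyl group; the formyl group sits on C1. The two ends of the sulfine add across that double bond in the same way in both reactions: C7-C2 forms and O4-C1 forms. No bond breaks outright. C2-C1 drops to a single bond, and C7-S6 drops to a single bond. One group is changed, the one on C2: the trifluoromethyl member carries a trifluoromethyl group there, and the ethyl member carries an ethyl group. That group sits directly on an atom that gains a new bond, and it is next to C1, the other alkene carbon that gains one. Each product is a saturated five-membered ring of C1, O4, S6, C7 and C2, with the sulfur bonded to the oxygen and to C7, the formyl group on C1 and the changed group on C2.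

The energies in both media rest on the geometries optimised in the gas phase; every barrier below is an electronic energy at B3LYP-D3(BJ)/def2-SVP; gaps of 1.0 kcal/mol or less are left uncalled; the zero of both barriers is the separated molecules.

In the gas phase the barrier is 2.3 kcal/mol for the trifluoromethyl member and 6.6 kcal/mol for the ethyl member; the gap is 4.3 kcal/mol, and the lower barrier is the trifluoromethyl member's.

The trifluoromethyl member's barrier stands at 4.0 kcal/mol and the ethyl member's at 8.1 kcal/mol in a conductor-like polarizable continuum model of toluene; between the two lies a gap of 4.1 kcal/mol, the trifluoromethyl member being the lower.

The barriers move by +1.7 kcal/mol for the trifluoromethyl member and by +1.5 kcal/mol for the ethyl member between the gas phase and the conductor-like model of toluene; the ethyl member's barrier less the trifluoromethyl member's makes a gap of +4.3 kcal/mol before the change and of +4.1 kcal/mol after, a move of 0.2 kcal/mol.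

For the 436 pairs counted in this class, which 356 reactions make up, a single barrier moves by a median of 1.2 kcal/mol, the gap of a pair by a median of 0.3 kcal/mol, signs left aside; eight of ten gaps stay within 0.6 kcal/mol; where the gap is called in the gas phase, in 297 pairs, the order holds in the conductor-like model of toluene in 272, turns in none and is too close to call in 25; this pair is among those counted.

Where a further pair of the class comes in, take the gap in the gas phase as the estimate of the gap in the conductor-like model of toluene, usually to within 0.6 kcal/mol; against a gap's 0.3 kcal/mol, a barrier's own median move is 1.2 kcal/mol: twice as much or more; none of these numbers says how accurate the continuum model is.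

This pair's own move of the gap, 0.2 kcal/mol, lies within the 0.6 kcal/mol that covers eight cases of ten; the pair's order holds: the trifluoromethyl member has the lower barrier in the gas phase and in the conductor-like model of toluene.

How often such an estimate holds was counted on some computed cases of the class; for further cases it may hold less often.

Oxidised sulfur needs a larger basis than def2-SVP. Outside that comparison, on the same geometries, the more reliable ωB97M-V/def2-TZVP gives gas-phase barriers of 14.8 kcal/mol for the trifluoromethyl member and 18.7 kcal/mol for the ethyl member.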